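`C[C:8]#[CH:1].CCC[S:5][OH:7]`

A methyl group sits on C8 of the alkyne and a hydrogen on its end carbon, C1; in the partner, a propyl chain sits on S5, which is joined to O7, and O7 carries H7. The step as drawn is `C[C:8]#[CH:1].CCC[S:5][OH:7]>>CCC[S@@:5](/[CH:1]=[CH:8]/C)=[O:7]`.

As drawn, from left to right, this step is a syn addition of a sulfenic acid to an alkyne over five centres, giving the vinyl sulfoxide.

Which molecules stand on each side? The left side holds the alkyne `C#CC` and the sulfenic acid `CCCSO`. The right side holds one molecule, the vinyl sulfoxide `C/C=C/[S@@](=O)CCC`.

Which bonds are new, and which are gone? C1-S5 and C8-H7 are new bonds, and O7-H7 is lost: H7 passes from O7 to C8. The triple bond C8-C1 is drawn double on the product side, and the sulfur-oxygen bond, drawn single on the left, is drawn double on the right.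

What sits at the reacting atoms in the product? C1 carries S5 and one hydrogen, and C8 carries the methyl group and the former H7. S5 carries C1, O7 and the propyl chain, and is drawn as a stereocentre. The methyl group and S5 are drawn on opposite sides of the C8-C1 double bond.

By reaction energy is meant the difference between the separate, relaxed molecules of the two sides; the geometries come from B3LYP-D3(BJ)/def2-SVP and stay the same at both levels; all energies are electronic energies in the gas phase. From B3LYP/def2-SVP to B3LYP-D3(BJ)/def2-SVP this step's reaction energy goes from -19.8 kcal/mol to -25.3 kcal/mol, a shift of -5.5 kcal/mol. For this class (339 counted steps), the median shift is -6.9 kcal/mol, with eight of ten between -9.5 kcal/mol and -5.3 kcal/mol; this step is among those counted and lies inside that span. With a further step of this class in hand, the estimate of the reaction energy at B3LYP-D3(BJ)/def2-SVP is the value at B3LYP/def2-SVP less 6.9 kcal/mol; 2.6 kcal/mol is the margin, that span's farthest reach from its median; such a margin covers the move from one level to the other and says nothing of the error left at the second. On this step: -19.8 kcal/mol less 6.9 kcal/mol gives -26.7 kcal/mol; the calculation at B3LYP-D3(BJ)/def2-SVP has -25.3 kcal/mol, 1.4 kcal/mol away, inside the margin; if the 6.9 kcal/mol is left out, the gap comes to 5.5 kcal/mol.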